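Amino and methyl groups sit on the reacting atoms of the step `[H]/[N:5]=[C:9](N)/[C:4](C)=[CH:7]\C.C[CH3:8]>>C[CH:7]([C:4](C)=[C:9](N)[NH2:5])[CH2:8]C`. A class here gathers steps in which the same bonds change; in this step a carbon-carbon bond forms, a hydrogen-nitrogen bond forms, a carbon-hydrogen bond breaks, a carbon-carbon single bond becomes a double bond, a carbon-carbon double bond becomes a single bond and a carbon-nitrogen double bond becomes a single bond; its fellow members are steps that start from two molecules, from a public data set, recomputed here. For the class it counts which bonds change and which of them share an atom, nothing else in the molecules; no member has more than 9 non-hydrogen atoms. One molecule, `[H]/[N:5]=[C:9](N)/[C:4](C)=[CH:7]\C`, is an open chain in which N5 bears one hydrogen and is doubly bonded to C9. C9 carries an amino group and is singly bonded to C4, which carries a methyl group and is doubly bonded to C7. C7 bears one hydrogen and a methyl group. The other molecule, `C[CH3:8]`, is ethane: C8 carries a methyl group and three hydrogens, H8 among them. At the saddle point N5, C9, C4, C7, C8 and H8 form a ring of six atoms. The bond C8-H8 breaks, and N5-H8 forms at the nitrogen end of the chain. At the carbon end of the chain, C7-C8 forms. C9-N5 drops to a single bond, C7-C4 drops to a single bond, and C9-C4 rises to a double bond. In the product, `C[CH2:8][CH:7](C)[C:4](C)=[C:9](N)[NH2:5]`, C9 bears two amino groups, one of them at N5, and is doubly bonded to C4. C7 now bears an ethyl group through C8. In this class two molecules meet at the saddle point; its barriers here are measured from the separated molecules, at B3LYP-D3(BJ)/def2-SVP, gas phase, on that level's own geometries and harmonic frequencies. Zero-point energy is what a molecule's vibrations keep at absolute zero; a barrier takes in its change from starting point to saddle point. In electronic energy the barrier is 47.2 kcal/mol, with zero-point energy 45.4 kcal/mol: this step's correction comes to -1.8 kcal/mol. 48 steps of the class are counted: their median correction is -1.2 kcal/mol, and four of five run from -2.0 kcal/mol to -0.3 kcal/mol; this step's correction lies inside that range. With only the electronic barrier of a further step in hand: take off 1.2 kcal/mol, keep 0.9 kcal/mol as margin; at least four of five counted steps lay inside. Checked on this step itself: 46.0 kcal/mol from the rule, 45.4 kcal/mol from the calculation, a distance of 0.6 kcal/mol, inside the margin. This step's electronic barrier is better taken from ωB97M-V/def2-TZVP, which on the same geometries gives 54.8 kcal/mol.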